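The ring `C[c:1]1[cH:4][cH:2][cH:5]oc1=O` carries a methyl group on C1, and `O=c1occcc1Cl` carries a chloro group on that same atom. The partner in both reactions is `C#Cc1cccs1`, and nothing else differs between the two. For the methyl member the reaction is drawn as `C[c:1]1c(=O)o[cH:5][cH:2][cH:4]1.c1csc([C:8]#[CH:9])c1>>C[C@:1]12C(=O)O[C@H:5]([CH:2]=[CH:4]1)[CH:9]=[C:8]2c1cccs1`.

C1 is bonded to the carbonyl carbon of the ring, and C5 is bonded to the ring oxygen. On the partner, C8 bears the thiophene ring and C9 bears a hydrogen. Two bonds form, C1-C8 and C5-C9. The group that varies therefore sits directly on an atom that gains a bond, while C5 lies across the ring from it. In the ring, C4-C2 rises to a double bond, and C1-C4 and C2-C5 each drop to a single bond, while on the partner C8-C9 drops from a triple to a double bond.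

Three things are open. What does exchanging the group on C1 do to the barrier? Does anything change in the new bond at that atom, or in the one at the far side of the ring? And where does each reaction end?

The barrier comes before the rest. Unless something else is named, an energy here is an electronic energy at ωB97M-V/def2-TZVP on geometries from B3LYP-D3(BJ)/def2-SVP in the gas phase, and a barrier is counted from the separated molecules. In the calculation, from the chloro member to the methyl member the barrier in electronic energy above the separated molecules at ωB97M-V/def2-TZVP//B3LYP-D3(BJ)/def2-SVP in the gas phase goes up by 1.3 kcal/mol, from 20.8 kcal/mol to 22.1 kcal/mol.

Next come the two transition states, and with them the progress of each bond. By bond order is meant the Wiberg bond order in the IAO basis, by charge the IAO charge, at B3LYP-D3(BJ)/def2-SVP. The question starts at C1-C8, the new bond on the atom that carries the group, and then moves to C5-C9. Which of the two has come further in the methyl member? At the transition state of the methyl member, C5-C9 is further along than C1-C8. And in the chloro member? At the transition state of the chloro member, C5-C9 is further along than C1-C8.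

How far along the path do these structures stand? The transition state is early in both members.

What happens when the two members are set side by side, bond by bond and atom by atom? The two members are about the same in the share of its change in bond order that C1-C8 has made, the share of its change in bond order that C5-C9 has made, the charge on C5, the charge on C8 and the charge on C9, all at the transition state.

That leaves C1 itself, the atom that holds the varied group. What charge does it have in each member? The charge on C1 at the transition state of the chloro member, -0.10 e, is more negative than that at the transition state of the methyl member, -0.04 e.

Where does the step end, once both new bonds stand in the bridged product? The reaction energy in electronic energy between the separate, relaxed molecules of the two sides at ωB97M-V/def2-TZVP//B3LYP-D3(BJ)/def2-SVP in the gas phase for the chloro member, -36.5 kcal/mol, and that for the methyl member, -36.4 kcal/mol, are about the same.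

And how do the two barriers compare with the method that supplied the geometries? The barrier in electronic energy above the separated molecules at B3LYP-D3(BJ)/def2-SVP in the gas phase for the chloro member, 12.2 kcal/mol, is lower than that for the methyl member, 14.1 kcal/mol.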